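How high is the barrier when a ring amide turns about its carbon-nitrogen bond? I go to the drawing first. Here is `c1c(ccc([C@@]2(C[CH2:3][N:4]([C:7]([C:1]3([O:6]C)CCS(=O)(CC3)=O)=[O:2])[CH2:5]2)S(=O)(c2ccc(cc2)F)=O)c1)C(C(F)(F)F)(F)C(F)(F)F`, compound P. Here is `[C:11]([N:13]1[CH2:10]CN(c2nc3c(c(N)n2)cc(OC)c(c3)OC)[C@H]2[C@@H:9]1CCCC2)([CH2:12]CCCC)=[O:8]`, compound Q. Each shows a rotation about the bond from carbon to nitrogen of a tertiary amide. I see the same core twice: a carbonyl carbon, its oxygen, and a ring nitrogen that holds two ring carbons.

Then I look for what differs. In compound P, N4 sits in a five-membered ring, between the methylene groups C3 and C5. The ring carbon bonded to C5 holds a phenyl ring with a branched fluorinated group, and also a sulfonyl group that ends in a fluorophenyl ring. In compound Q, N13 sits in a six-membered ring, between C9 and the methylene C10. That ring shares C9 and its neighbour with a second six-membered ring of carbons. Its other nitrogen carries a fused bicyclic aromatic group with an amino group and two methoxy groups.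

The carbonyl carbons differ too. C7 is bonded to C1, a carbon of a six-membered sulfone ring, and C1 holds a methoxy group. C11 is bonded to C12, the start of an unbranched chain. A neural network potential named OrbMol v2 provided geometries and energies.

I take compound P first. Which groups change sides? C5 and C3 of compound P trade places: C5 is on the side of O2 in the first minimum, C3 in the second minimum. The dihedral angle O2-C7-N4-C3 of compound P moves from about 180° through 61° at the transition state to about 10°. In the first minimum the torsion O2-C7-N4-C5 of compound P is about 5°, at the transition state -56°, in the second minimum about 160°. What happens at the axis? At the saddle point C7-N4 of compound P comes to 1.44 Å; it is 1.36 Å in the first minimum and 1.37 Å in the second minimum. C7-O2 of compound P goes from 1.22 Å in the first minimum to 1.20 Å in the transition state and to 1.22 Å in the second minimum. What does the nitrogen do? In the first minimum the angle sum at N4 of compound P is 360°, at the saddle point about 330°, in the second minimum 354°. At the transition state both groups on N4 of compound P lean toward O2, one on each face of the carbonyl plane. Does the neighbouring bond take part? A turn about C1-C7 of compound P comes with the motion. In the first minimum the torsion O6-C1-C7-O2 of compound P is about -145°, at the saddle point 0°, in the second minimum about 10°. The potential imitates ωB97M-V/def2-TZVPD.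

Now I turn to the energies. Values are gas-phase electronic energy, measured from the starting minimum. I read a 17.5 kcal/mol barrier for compound P. One starting conformer of each molecule was followed. I also note 13.7 kcal/mol for the reverse step of compound P. Counted from the start, the final form of compound P is 3.8 kcal/mol higher.

Now I walk through compound Q in the same order. The side of O8 of compound Q is held by C9 in the first minimum and by C10 in the second minimum. The torsion O8-C11-N13-C10 of compound Q moves from about 155° through 68° in the transition structure to about 25°. At the saddle point the dihedral angle O8-C11-N13-C9 of compound Q comes to -63°; it is about 5° in the first minimum and about -175° in the second minimum. C11-N13 of compound Q is 1.37 Å in the first minimum, 1.44 Å in the transition structure and 1.38 Å in the second minimum. C11-O8 of compound Q is 1.22 Å in the first minimum, 1.21 Å in the transition structure and 1.22 Å in the second minimum. At the saddle point the angle sum at N13 of compound Q comes to about 340°; it is 355° in the first minimum and 358° in the second minimum. At the transition state both groups on N13 of compound Q lean toward O8, one on each face of the carbonyl plane. The energy profile gives a climb of 12.5 kcal/mol to the saddle point for compound Q, and I write down a return barrier of compound Q of 7.6 kcal/mol beside it. The end of compound Q lies 4.9 kcal/mol above the start. Each molecule has one computed transition state here, and more may exist.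

I set the two barriers side by side. Compound Q passes over a barrier 5.0 kcal/mol lower than that of compound P. I keep one caution in mind. These are different molecules, so a gap in barrier need not come from the axis alone.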